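A: Here is the step: `CC(C)(C)O[C:2](=[CH2:4])[CH-:7][N+:1](C)=[CH2:8]>>CC(C)(C)O[C:2]1=[CH:7][N:1](C)[CH2:8][CH2:4]1`. C2 carries the tert-butoxy group through its oxygen and is double-bonded to the methylene end C4. C7, with one hydrogen and the negative formal charge, links C2 to N1. N1 holds the positive formal charge, a methyl group and a double bond to the other methylene end, C8.

B: Which bonds have to change?

A: C8-C4 forms. C7-C2 rises to a double bond. N1-C8 drops to a single bond. C2-C4 drops to a single bond. The drawn product has a five-membered ring. The step drawn here, read from left to right, is a 1,5-electrocyclisation of a C-vinyl azomethine ylide.

B: Then three things are open. How high is the barrier of this step? From which starting point is that height counted? And how far does the number move with the level of theory and with the medium?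

A: The level is ωB97M-V/def2-TZVP//B3LYP-D3(BJ)/def2-SVP in the gas phase and the energies are given in electronic energy, unless something else is named; a barrier is counted from the reactant at its lowest located minimum. For this step the calculation gives a 9.5 kcal/mol barrier in electronic energy above the reactant at its lowest located minimum at ωB97M-V/def2-TZVP//B3LYP-D3(BJ)/def2-SVP in the gas phase.

B: The reactant is one molecule. Where else can the count start?

A: The end of the path is a starting point of its own. From there the same saddle point carries a 9.5 kcal/mol barrier in electronic energy above the minimum at the reactant end of the path at ωB97M-V/def2-TZVP//B3LYP-D3(BJ)/def2-SVP in the gas phase.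

B: Now the level of theory, with the geometries held.

A: With the saddle point and the minima on both sides kept as optimised at B3LYP-D3(BJ)/def2-SVP, the barrier in electronic energy above the reactant at its lowest located minimum in the gas phase comes to 10.1 kcal/mol at B3LYP-D3(BJ)/def2-SVP, 10.0 kcal/mol at ωB97X-D/6-311+G(d,p), 10.6 kcal/mol at ωB97X-D/def2-TZVP and 9.5 kcal/mol at ωB97M-V/def2-TZVP.

B: And each shift against the geometry's own level?

A: Going from B3LYP-D3(BJ)/def2-SVP to ωB97X-D/6-311+G(d,p)//B3LYP-D3(BJ)/def2-SVP, in electronic energy in the gas phase, moves the barrier, counted from the reactant at its lowest located minimum, by 0.1 kcal/mol, which counts as about the same.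

B: And the other basis set?

A: Going from B3LYP-D3(BJ)/def2-SVP to ωB97X-D/def2-TZVP//B3LYP-D3(BJ)/def2-SVP, in electronic energy in the gas phase, moves the barrier, counted from the reactant at its lowest located minimum, by 0.5 kcal/mol, which counts as about the same.

B: Now the medium.

A: Going from the gas phase to a conductor-like polarizable continuum model of acetonitrile at B3LYP-D3(BJ)/def2-SVP, in electronic energy, moves the barrier, counted from the reactant at its lowest located minimum, by 0.6 kcal/mol, which counts as about the same. Staying with that solvent, going from the gas phase to the SMD (solvation model based on density) continuum model of acetonitrile at B3LYP-D3(BJ)/def2-SVP, in electronic energy, moves the barrier, counted from the reactant at its lowest located minimum, by 0.1 kcal/mol, which counts as about the same. Turning to the second solvent, going from the gas phase to a conductor-like polarizable continuum model of toluene at B3LYP-D3(BJ)/def2-SVP, in electronic energy, moves the barrier, counted from the reactant at its lowest located minimum, by 0.3 kcal/mol, which counts as about the same. In the remaining case, going from the gas phase to the SMD (solvation model based on density) continuum model of toluene at B3LYP-D3(BJ)/def2-SVP, in electronic energy, moves the barrier, counted from the reactant at its lowest located minimum, by 0.3 kcal/mol, which counts as about the same.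

B: Where does the step lead?

A: The step has a reaction energy of -35.2 kcal/mol in electronic energy between the minima at the two ends of the path at B3LYP-D3(BJ)/def2-SVP in the gas phase. The same step has a reaction energy of -41.3 kcal/mol in electronic energy between the minima at the two ends of the path at ωB97M-V/def2-TZVP//B3LYP-D3(BJ)/def2-SVP in the gas phase.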